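Look at the groups in `Cl[C:2]#[N+:4][O-:6].COC(=O)[C:9](CO)=[CH2:3]>>COC(=O)[C@:9]1(CO)[O:6][N:4]=[C:2](Cl)[CH2:3]1`. On the left, C2 carries a chlorine and is joined by a triple bond to N4, and N4 carries O6. N4 bears a formal plus charge and O6 a formal minus charge, so this reactant is neutral overall with its charges side by side. The other reactant is an alkene. One end of its double bond, C3, is a bare methylene end with two hydrogens. The other end, C9, has no hydrogen and carries two groups: the ester group and a hydroxymethyl group. Neither group has a bond that changes on the way to the product.

Now read across to the right-hand side. C2 is joined to C3, and O6 is joined to C9, so C2-C3 forms and O6-C9 forms, in the same step. The oxygen end of the first reactant therefore lands on the substituted alkene carbon, and its carbon end lands on the methylene end. C3-C9 drops to a single bond. The triple bond C2-N4 is drawn as a double bond in the product, and the formal charges on N4 and O6 are gone. The ring of the product holds five atoms: O6, N4, C2, C3 and C9. C9 now has four different neighbours, O6, C3, the ester carbon and the hydroxymethyl carbon, and the product is drawn with one configuration there. At the saddle point the reacting atoms form a ring of five atoms, and the ester carbonyl group is s-trans to the reacting double bond C3-C9.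

How high is the saddle point on the way to that ring?

Each number in a solvent rests on single points at the gas-phase geometries, in electronic energy at B3LYP-D3(BJ)/def2-SVP, and is set against the gas phase; the barrier is counted from the complex of the two partners; up to 0.5 kcal/mol counts as about the same. The calculation gives this step a barrier of 7.8 kcal/mol in the gas phase. Both C2-C3 and O6-C9 belong to this one saddle point. The conductor-like model raises the barrier by 0.7 kcal/mol in acetonitrile and raises it by 0.4 kcal/mol in toluene: the second counts as about the same as in the gas phase. The ester group and the hydroxymethyl group stay on C9 throughout the step. SMD raises the barrier by 0.2 kcal/mol in acetonitrile and raises it by 0.2 kcal/mol in toluene: both count as about the same as in the gas phase. The chlorine stays on C2 throughout the step. The conductor-like model and SMD lie within 0.5 kcal/mol of each other in the barrier, for each solvent. The charges are IAO charges. The labelled atoms are C2, N4 and O6 of the chlorine-bearing reactant and C3 and C9 of the alkene; at them C2-C3 and O6-C9 form, C3-C9 drops to a single bond, and C2-N4 goes from a drawn triple bond to a drawn double bond. At the transition state the labelled atoms bear 0.20 e less charge, signs aside, than at the reactant end of the path. Take 100 steps computed alike whose labelled atoms bear over 0.10 e less charge, signs aside, at the transition state: acetonitrile in the conductor-like model lowers the barrier in 30 of them, leaves it about the same in 35 and raises it in 35; this step is among the 35 with the higher barrier; in SMD acetonitrile leaves this step's barrier about the same.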